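The first reactant, `CC[C:3]#[N+:2][O-:6]`, carries an ethyl group on C3, and C3 is joined by a triple bond to N2, which bears a formal positive charge and holds the negatively charged O6. The second reactant, `[CH2:9]=[C:8](Cl)C(=O)OC`, is an alkene whose carbon C8 carries both a chlorine atom and a methyl ester group, while its other carbon, C9, is an unsubstituted methylene end. The labelled reaction is `CC[C:3]#[N+:2][O-:6].COC(=O)[C:8](Cl)=[CH2:9]>>CC[C:3]1=[N:2][O:6][CH2:9][C@:8]1(Cl)C(=O)OC`. In the product `CC[C:3]1=[N:2][O:6][CH2:9][C@:8]1(Cl)C(=O)OC` the atoms C3, N2, O6, C9 and C8 make up a five-membered ring. Two bonds form: C3-C8 is a new bond between the ethyl-bearing carbon and the carbon with chlorine and ester, and O6-C9 is a new bond between the oxygen and the methylene end. As drawn, C3-N2 drops to a double bond and C8-C9 drops to a single bond. C8 becomes a stereocentre with four different neighbours.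

The drawn structures leave several things open. Where do the atoms of the two new bonds stand at the start of the stretch in which the bonds change, and what is the energy there? Where on that stretch does the transition state lie, and how high is it? Do the two new bonds change together or one after the other? How do the two contacts look near the product end?

Two conventions are needed for the answers. For the energies, unless something else is named, an energy here is an electronic energy at B3LYP-D3(BJ)/def2-SVP in the gas phase, and a barrier is counted from the complex of the two partners. For the bonds, the bond orders are of Wiberg's kind, in the IAO basis.

The walk along the path begins at the reactant end, where the things to look at are the two open contacts of the ring, carbon to carbon and oxygen to carbon. In the calculation, 4% into the stretch of the path in which the bonds change, the electronic energy at B3LYP-D3(BJ)/def2-SVP in the gas phase stands at 6.6 kcal/mol above the complex of the two partners; C3-C8 is 2.66 Å long (bond order 0.04), O6-C9 is 2.44 Å long (0.08).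

The next thing to look for is the top of the profile. The reacting atoms form a ring of five atoms there, and the ester carbonyl group is s-trans to the reacting C8-C9 double bond. According to the computed path, the transition state lies at 43% of the stretch of the path in which the bonds change. The height of this saddle point comes out as a 15.9 kcal/mol barrier in electronic energy above the complex of the two partners at B3LYP-D3(BJ)/def2-SVP in the gas phase. A single-point energy on the same geometry yields an 18.0 kcal/mol barrier in electronic energy above the complex of the two partners at ωB97M-V/def2-TZVP//B3LYP-D3(BJ)/def2-SVP in the gas phase.

Beyond the top, the same two contacts are to be inspected once again, now on the product side, with attention to their lengths, to their bond orders and to the sign of the energy. The optimised path shows that 77% into the stretch of the path in which the bonds change, the electronic energy at B3LYP-D3(BJ)/def2-SVP in the gas phase stands at 1.6 kcal/mol below the complex of the two partners; C3-C8 is 1.83 Å long (bond order 0.73), O6-C9 is 1.78 Å long (0.72).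

There remains the question of sequence for the two ring-closing bonds, and the computed bond orders settle it: along the path O6-C9 and C3-C8 change together.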